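On first sight of the two structures, the forecaster judged the aldehyde carbonyl to be only weakly electron-deficient. The step in question is drawn as `Cl/[CH:9]=[CH:8]/[CH:3]=[CH2:7].CC(=O)OC[CH:6]=[O:1]>>CC(=O)OC[C@H:6]1[C@H:9](Cl)[CH:8]=[CH:3][CH2:7][O:1]1`. The step drawn here, read from left to right, is a hetero-Diels-Alder reaction of a diene with a heterodienophile. Here partner A is `[CH2:7]=[CH:3]/[CH:8]=[CH:9]/Cl`, which bears C3, C7, C8 and C9, and partner B is `CC(=O)OC[CH:6]=[O:1]`, which bears O1 and C6.

On the drawing, C9 bears the chlorine, C6 bears the acetoxymethyl group, O1 is the aldehyde oxygen and C7 is the methylene end of the diene. C3 and C8 are the inner carbons of the diene. Two bonds form, C9-C6 and C7-O1. The carbon-oxygen bond C6-O1 of the aldehyde drops to a single bond. In the diene, C9-C8 and C3-C7 drop to single bonds, and C8-C3 rises to a double bond. The ester group of partner B stands outside the bonds that change. The product is a six-membered ring of O1, C6, C9, C8, C3 and C7, with the chlorine on C9 and the acetoxymethyl group on C6. The path treated here is the exo one, and its transition state has the reacting atoms in a ring of six atoms.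

The forecaster reasoned that partner A would not be electron-rich. It argued that the gas phase would offer no acid to polarize the carbonyl. The forecaster inferred its figure for the barrier from these points. The lengths of the new bonds were expected to depend on polarity. It took C9 for the nucleophilic diene terminus, probably wrongly since in this diene that is more likely the methylene end C7, and expected C9 to attack the electrophilic carbonyl carbon C6 first. C9-C6 should therefore be the more advanced of the two bonds, and C7-O1 should be considerably longer with its oxygen terminus lagging. The diene and the carbonyl should still be largely intact at that point. It concluded that the overall extent of bonding would be intermediate, and that the transition state would be central.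

The calculation takes up these questions one at a time, energies first. Unless something else is named, an energy here is an electronic energy at ωB97M-V/def2-TZVP on geometries from B3LYP-D3(BJ)/def2-SVP in the gas phase and a barrier is counted from the separated molecules. The energy of the saddle point can be divided between the cost of deforming each partner and the contact between them. The 26.6 kcal/mol of electronic energy to distort partner A, the 14.4 kcal/mol of electronic energy to distort partner B and the electronic interaction energy of -22.3 kcal/mol between them add up to the barrier of 18.7 kcal/mol in electronic energy above the separated molecules at B3LYP-D3(BJ)/def2-SVP in the gas phase. For the barrier itself the calculation has a barrier that comes to 26.0 kcal/mol in electronic energy above the separated molecules at ωB97M-V/def2-TZVP//B3LYP-D3(BJ)/def2-SVP in the gas phase. The blind forecast of 28.0 kcal/mol for the barrier in electronic energy above the separated molecules at ωB97M-V/def2-TZVP//B3LYP-D3(BJ)/def2-SVP in the gas phase turned out 2.0 kcal/mol too high, which counts as a hit. Across the whole step the calculation has a -28.5 kcal/mol reaction energy in electronic energy between the separate, relaxed molecules of the two sides at ωB97M-V/def2-TZVP//B3LYP-D3(BJ)/def2-SVP in the gas phase.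

The geometry of the saddle point comes next, beginning with the new carbon-carbon bond. The optimised structure has C9-C6 measuring 2.14 Å at the transition state. The forecast of 2.05 Å for C9-C6 turned out 0.09 Å too short, which counts as a hit. The new carbon-oxygen bond is the second contact to examine, and here the optimised structure has C7-O1 measuring 1.98 Å. The forecast of 2.50 Å for C7-O1 turned out 0.52 Å too long. The product has C9-C6 measuring 1.56 Å at the product end of the path and C7-O1 measuring 1.42 Å.

By bond order is meant the Wiberg bond order in the IAO basis, by charge the IAO charge, at B3LYP-D3(BJ)/def2-SVP. How far have the bonds come at the saddle point? The two new contacts show C9-C6 with a bond order of 0.41 at the transition state and C7-O1 with a bond order of 0.39. Within the diene frame the calculation has C8-C3 with a bond order of 1.43, C9-C8 with a bond order of 1.41 and C3-C7 with a bond order of 1.44. The aldehyde unit has C6-O1 with a bond order of 1.46. Expressed as progress, C9-C6 stands at 42% of its change in bond order, and C7-O1 stands at 40% of its change in bond order. On average the two forming bonds stand at 41% of their change in bond order, with a synchronicity of 0.98 at the transition state. At the transition state, C9-C6 and C7-O1 are about equally far along, and along the path C9-C6 and C7-O1 change together. Along the path the bonds change in one stage. As for the place of the saddle point on the path, the blind forecast that the transition state would be central holds: the saddle point is central.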